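`Brc1ccc([C:2]2=[CH:5][CH:9]=[CH:7][C@H:3]2[SiH3:8])cc1`

A para-bromophenyl group sits on C2 and a silyl group on the neighbouring ring carbon C3, as drawn here: `Brc1ccc([C:2]2=[CH:5][CH:9]=[CH:7][C@H:3]2[SiH3:8])cc1>>Brc1ccc([C:2]2=[CH:3][C@H:7]([SiH3:8])[CH:9]=[CH:5]2)cc1`. Note to self: go round the ring slowly, because the labels are easy to mix up. Each side of the arrow shows a five-membered carbon ring with two double bonds. On the left, C3 is the saturated ring carbon. It bears Si8 and one hydrogen, and its ring neighbours are C2 and C7. C2 carries the aryl group and no hydrogen, and its double bond goes to C5. C7 carries one hydrogen, and its double bond goes to C9. C5 and C9 have one hydrogen each, and the single bond C9-C5 links the two double bonds.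

Now the right side. Si8 stands on C7, which is now the saturated ring carbon and still has its one hydrogen. C3 has one hydrogen and a double bond to C2. The aryl group stays on C2, so it stands on a double-bonded carbon on both sides of the arrow. The five ring carbons also stay in the same sequence: no carbon-carbon bond of the ring forms or breaks, and C3 and C7 stay joined by a single bond.

So what has to happen? Two bonds to silicon change: Si8-C3 breaks and Si8-C7 forms. The silyl group thus moves to the ring carbon next door. The double bonds shift round the ring with it. At C2, C5-C2 drops to a single bond and C3-C2 rises to a double bond. Between C5 and C7, C7-C9 drops to a single bond and C9-C5 rises to a double bond. How high is the barrier to this shift?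

Energies are electronic, at B3LYP-D3(BJ)/def2-SVP; the barrier is counted from the minimum at the reactant end of the path; each number in a solvent rests on single points at the gas-phase geometries and is set against the gas phase; 0.5 kcal/mol or less counts as about the same. For the shift of Si8 from C3 to C7, the calculation finds a barrier of 14.7 kcal/mol in the gas phase. Acetonitrile lowers the barrier by 0.2 kcal/mol in the conductor-like model and lowers it by 0.3 kcal/mol in SMD: both count as about the same as in the gas phase. Toluene lowers the barrier by 0.1 kcal/mol in the conductor-like model and lowers it by 0.2 kcal/mol in SMD: both count as about the same as in the gas phase. In the conductor-like model the barrier comes out about the same in acetonitrile and in toluene: 0.1 kcal/mol apart. Si8 keeps its three hydrogens on both sides of the arrow. By charge is meant the IAO charge. The labelled atoms are the ring carbons C2, C3, C5, C7 and C9 and the silicon Si8 of the silyl group; at them Si8-C3 breaks, Si8-C7 forms, C3-C2 and C9-C5 rise to double bonds, and C7-C9 and C5-C2 drop to single bonds. The labelled atoms bear about as much charge, whatever its sign, at the transition state as at the reactant end of the path. Take 100 steps computed alike whose labelled atoms bear about as much charge, signs aside, at the transition state: acetonitrile in the conductor-like model lowers the barrier in 48 of them, leaves it about the same in 35 and raises it in 17; this step is among the 35 with about the same barrier; in SMD acetonitrile leaves this step's barrier about the same.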